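`O[CH:4]=[CH2:3].C/[CH:5]=[N:2]/N`

In the first molecule as drawn, a hydroxyl group sits on C4, C4 is doubly bonded to C3, and C3 is a methylene end. In the second molecule, C5 carries a methyl group and is doubly bonded to N2, and N2 carries an amino group. The reaction is `O[CH:4]=[CH2:3].C/[CH:5]=[N:2]/N>>C[CH:5]1[N:2](N)[CH:4](O)[CH2:3]1`. C5-C3 forms and N2-C4 forms, while C4-C3 drops to a single bond and C5-N2 drops to a single bond. The drawn product holds a four-membered ring, with the hydroxyl group and the amino group on adjacent ring atoms of their own.

The forecaster reasoned that closing two double bonds across four centers in a thermal step would be unfavorable. The hydroxyl group on C4 should push electron density onto C3, which would become the nucleophilic end. C5 should be the electrophilic site, though the amino group on N2 would blunt that character. Attack of C3 on C5 was expected to come first. Positive character should then build on C4 and negative character on N2. The forecaster concluded that N2 would swing onto C4 only later, on the descent. The forecaster pictured two stages through one transition state. That transition state should sit midway along C5-C3, which would make it central. The forecaster judged that the four-center topology, the weak electrophile at C5 and the lost conjugation in both partners would all weigh on the barrier.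

Throughout what comes next, energies are given in electronic energy at B3LYP-D3(BJ)/def2-SVP in the gas phase, unless something else is named, and a barrier is counted from the complex of the two partners. Likewise, bond orders are Wiberg bond orders in the IAO basis.

Where does the transition state lie? The transition state lies at 34% of the stretch of the path in which the bonds change. The blind forecast that the transition state would be central does not hold: judged by how far the bond changes have come, the transition state is early.

The climb to the transition state comes out as a 71.6 kcal/mol barrier in electronic energy above the complex of the two partners at B3LYP-D3(BJ)/def2-SVP in the gas phase. Beside it stands a 67.3 kcal/mol barrier in electronic energy above the complex of the two partners at ωB97M-V/def2-TZVP//B3LYP-D3(BJ)/def2-SVP in the gas phase. For the height, the blind forecast of 37.0 kcal/mol for the barrier in electronic energy above the complex of the two partners at B3LYP-D3(BJ)/def2-SVP in the gas phase was 34.6 kcal/mol too low.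

Turning to C5-C3 and N2-C4, at 51% of the stretch of the path in which the bonds change the electronic energy at B3LYP-D3(BJ)/def2-SVP in the gas phase is 61.5 kcal/mol above the complex of the two partners, with C5-C3 at 1.83 Å (bond order 0.80), N2-C4 at 2.03 Å (0.56). On the sequence of the two new bonds, the blind forecast that C5-C3 would change before N2-C4 along the path has the numbers leaning in its favor: they put C5-C3 ahead, though not by enough on every measure for a firm call. Concerning the form of the path, the forecast that the path would run in two stages does not hold: the path runs in one stage.

With C5-C3 and N2-C4 again in view, at 97% of the stretch of the path in which the bonds change the electronic energy at B3LYP-D3(BJ)/def2-SVP in the gas phase is 19.4 kcal/mol above the complex of the two partners, with C5-C3 at 1.57 Å (bond order 0.98), N2-C4 at 1.69 Å (0.86). At 97% of that stretch the path is not yet at its end: the energy there lies 20.1 kcal/mol above the minimum at the product end of the path. The step has a reaction energy of -0.7 kcal/mol in electronic energy between the minima at the two ends of the path at B3LYP-D3(BJ)/def2-SVP in the gas phase.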